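What can be read off the drawing alone? The reactant `C[C@@:3](C(F)F)([CH2:5][CH:7]=[CH2:4])[CH:6]=[CH2:1]` has a carbon, C3, with four carbon neighbours: a methyl group, a difluoromethyl group, the vinyl group made of C6 and C1, and the allyl chain that runs through C5 and C7 to C4. No hydrogen sits on C3. C1 and C4 are both terminal methylene carbons of a double bond. The product is `C/[C:3](C(F)F)=[CH:6]/[CH2:1][CH2:4][CH:7]=[CH2:5]`. To get there, C4-C1 forms and C5-C3 breaks. C7-C5 rises to a double bond, and C3-C6 rises to a double bond. C4-C7 drops to a single bond, and C6-C1 drops to a single bond. The six reacting atoms make a ring of six at the transition state, and its shape is a boat.

What would one say with nothing but these structures? The forecaster reasoned that six atoms in such an array should exchange their bonds in a single stage through one transition state. It reasoned that the boat shape should cost energy, while the release of a fully substituted C3 and a product expected to be the stabler side should take some of that cost away. The forecaster thought the difluoromethyl group would matter little electronically. It expected C5-C3 to stretch before C4-C1 closes, since it pictured the breaking bond as weakened by its surroundings. The forecaster judged that the transition state would be central.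

Before any of this is weighed, two conventions have to be known. On energies, barriers are counted from the minimum at the reactant end of the path; unless something else is named they are given in electronic energy, in the gas phase, at B3LYP-D3(BJ)/def2-SVP. On bonds, by bond order is meant the Wiberg bond order in the IAO basis.

Where do the atoms stand at the reactant end of the stretch, and what has been paid there? In the calculation, at 2% of the stretch of the path in which the bonds change the electronic energy at B3LYP-D3(BJ)/def2-SVP in the gas phase is 16.2 kcal/mol above the minimum at the reactant end of the path, with C4-C1 at 2.75 Å (bond order 0.02), C5-C3 at 1.68 Å (0.89).

How high is the top? The path passes over a 38.2 kcal/mol barrier in electronic energy above the minimum at the reactant end of the path at B3LYP-D3(BJ)/def2-SVP in the gas phase. Does that number depend on the method? A single-point energy on the same geometry yields a 46.6 kcal/mol barrier in electronic energy above the minimum at the reactant end of the path at ωB97M-V/def2-TZVP//B3LYP-D3(BJ)/def2-SVP in the gas phase. On the height, then: the blind forecast of 37.0 kcal/mol for the barrier in electronic energy above the minimum at the reactant end of the path at B3LYP-D3(BJ)/def2-SVP in the gas phase was 1.2 kcal/mol too low, which counts as a hit.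

Where along the stretch does that top lie? The transition state comes at 53% of the stretch of the path in which the bonds change. The blind forecast that the transition state would be central holds: judged by how far the bond changes have come, the transition state is central.

The next thing to look at is the product side of the top, again at the two carbon-carbon distances that define the ring. There, at 77% of the stretch of the path in which the bonds change the electronic energy at B3LYP-D3(BJ)/def2-SVP in the gas phase is 30.5 kcal/mol above the minimum at the reactant end of the path, with C4-C1 at 1.97 Å (bond order 0.72), C5-C3 at 2.50 Å (0.11).

Is there any pause or second episode between these points? As to the shape of the path, the blind forecast that the path would run in one stage holds: along the path the bonds change in one stage.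

One question remains, that of the sequence of the two sigma bonds. Each has its own midpoint: C5-C3 is half changed at 44% of the stretch of the path in which the bonds change, and C4-C1 is half changed at 61% of that stretch. Now the sequence itself. The blind forecast that C5-C3 would change before C4-C1 along the path has the numbers leaning its way: they put C5-C3 ahead, though not by enough on every measure for a firm call.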